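`COC(=O)[C:3]1=[C:4](C(=O)N(C)C)[C@@H:1]2O[C@H:9]1[CH:6]=[CH:5]2`

Take the groups as drawn: a methyl ester sits on C3 and a dimethylamide on C4, the two ends of the substituted double bond in the reactant, and the two carbons of the other double bond, C5 and C6, carry hydrogen alone. The drawing is `COC(=O)[C:3]1=[C:4](C(=O)N(C)C)[C@@H:1]2O[C@H:9]1[CH:6]=[CH:5]2>>COC(=O)[c:3]1[c:4](C(=O)N(C)C)[cH:1]o[cH:9]1.[CH:5]#[CH:6]`.

The step drawn here, read from left to right, is a retro-Diels-Alder loss of an alkyne from a 7-oxanorbornadiene to a furan.

The reactant is a bicycle. C1 and C9 are its bridgeheads, each bearing one hydrogen, and a single oxygen atom links them. Two two-carbon bridges span the same pair: C4 and C3 on one side, with C4 bonded to C1 and C3 bonded to C9, and C5 and C6 on the other, with C5 bonded to C1 and C6 bonded to C9. Neither group stands on a bridgehead: the amide is on the carbon next to C1 and the ester on the carbon next to C9. The six carbons of the two bridges and the bridgeheads make a six-membered ring, and the oxygen closes two five-membered rings across it. Two bonds break in this step, C1-C5 and C9-C6, and these cut the unsubstituted bridge away from the bridgeheads. C6-C5 rises to a triple bond, and that bridge leaves as acetylene, with a hydrogen on each carbon. In the part that stays, C1-C4 rises to a double bond, C3-C9 rises to a double bond, and C4-C3 drops to a single bond. What is new is a furan ring, with a hydrogen on each of C1 and C9 beside the oxygen, and the amide and the ester on C4 and C3.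

On geometries from B3LYP-D3(BJ)/def2-SVP throughout: electronic energies in the gas phase, with barriers from the reactant at its lowest located minimum. Between B3LYP/def2-SVP and B3LYP-D3(BJ)/def2-SVP this step's barrier moves by -0.5 kcal/mol: from 38.4 kcal/mol to 37.9 kcal/mol. The class's own record, 193 steps computed alike: a median move of 0.0 kcal/mol, eight of ten from -0.5 kcal/mol to +0.7 kcal/mol: this step lies at the lower edge of that span. Between B3LYP/def2-SVP and B3LYP-D3(BJ)/def2-SVP the class's median move is small, 0.0 kcal/mol: on a next step of this class computed alike it is the allowance that counts: 0.7 kcal/mol around the barrier at B3LYP/def2-SVP with the median added, as in eight of ten or more of these steps. This step's own sum, 38.4 kcal/mol, misses its barrier at B3LYP-D3(BJ)/def2-SVP by 0.5 kcal/mol: within the allowance; with nothing added the two barriers lie 0.5 kcal/mol apart; this step is one of the 193 steps counted.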